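`FC(F)(F)[C:5]([CH:6]=[CH2:8])=[CH2:2].CC(=O)/[CH:4]=[CH:9]/Cl`

Six carbons carry all the change in this step: C2, C5, C6 and C8 of the diene `FC(F)(F)[C:5]([CH:6]=[CH2:8])=[CH2:2]`, and C4 and C9 of the chloro enone `CC(=O)/[CH:4]=[CH:9]/Cl`. At the saddle point these reacting atoms form a ring of six atoms, with the diene s-cis and the approach exo. Read off the drawn structures, two bonds form: C8-C4 closes at one end of the diene and C2-C9 closes at the other end. C6-C5 rises to a double bond. C8-C6, C5-C2 and C4-C9 each end up as single bonds in the product `CC(=O)[C@H:4]1[CH2:8][CH:6]=[C:5](C(F)(F)F)[CH2:2][C@@H:9]1Cl`, a cyclohexene that bears the trifluoromethyl group on C5, the acetyl group on C4 and the chlorine on C9.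

The saddle point and the minima on both sides were optimised at B3LYP-D3(BJ)/def2-SVP; every other level named below is a single point on those geometries. For anyone planning around a computed barrier, the open questions are plain. How high is the barrier at the geometry's own level? What does each of the other levels give for it? Which way, and by how much, does each differ from the starting value?

A word on bookkeeping comes before any energy: what follows is electronic energy at B3LYP-D3(BJ)/def2-SVP in the gas phase wherever nothing else is named, with each barrier counted from the separated molecules. For the climb to this saddle point, the calculation finds a barrier in electronic energy above the separated molecules at B3LYP-D3(BJ)/def2-SVP in the gas phase that comes to 10.0 kcal/mol. With the dispersion term left out, the same geometries yield a barrier in electronic energy above the separated molecules at B3LYP/def2-SVP//B3LYP-D3(BJ)/def2-SVP in the gas phase that comes to 21.0 kcal/mol. Next in line is a barrier in electronic energy above the separated molecules at B3LYP-D3(BJ)/def2-TZVP//B3LYP-D3(BJ)/def2-SVP in the gas phase that comes to 13.9 kcal/mol. Then comes a barrier in electronic energy above the separated molecules at PBE0-D3(BJ)/def2-SVP//B3LYP-D3(BJ)/def2-SVP in the gas phase that comes to 8.2 kcal/mol. A further single point returns a barrier in electronic energy above the separated molecules at M06-2X/6-311+G(d,p)//B3LYP-D3(BJ)/def2-SVP in the gas phase that comes to 13.7 kcal/mol. The remaining one has a barrier in electronic energy above the separated molecules at ωB97X-D/6-311+G(d,p)//B3LYP-D3(BJ)/def2-SVP in the gas phase that comes to 16.2 kcal/mol.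

Now the shifts against the geometry's own level, in the same order. As for the dispersion term, at B3LYP-D3(BJ)/def2-SVP, in electronic energy, the D3(BJ) dispersion term lowers the barrier, counted from the separated molecules, by 11.1 kcal/mol. In electronic energy in the gas phase, the change from B3LYP-D3(BJ)/def2-SVP to B3LYP-D3(BJ)/def2-TZVP//B3LYP-D3(BJ)/def2-SVP raises the barrier, counted from the separated molecules, by 4.0 kcal/mol. In electronic energy in the gas phase, the change from B3LYP-D3(BJ)/def2-SVP to PBE0-D3(BJ)/def2-SVP//B3LYP-D3(BJ)/def2-SVP lowers the barrier, counted from the separated molecules, by 1.8 kcal/mol. In electronic energy in the gas phase, the change from B3LYP-D3(BJ)/def2-SVP to M06-2X/6-311+G(d,p)//B3LYP-D3(BJ)/def2-SVP raises the barrier, counted from the separated molecules, by 3.7 kcal/mol. In electronic energy in the gas phase, the change from B3LYP-D3(BJ)/def2-SVP to ωB97X-D/6-311+G(d,p)//B3LYP-D3(BJ)/def2-SVP raises the barrier, counted from the separated molecules, by 6.2 kcal/mol.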